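Two new bonds have to be made in `O=C(C(F)(F)F)[C:4](/[CH:3]=[CH:2]/COC[CH:1]=[CH2:6])=[CH2:7]>>O=C(C(F)(F)F)[C:4]1=[CH:3][C@H:2]2COC[C@H:1]2[CH2:6][CH2:7]1`: C2-C1 and C7-C6. No bond is broken outright, yet the drawing changes three double bonds: C2-C3 drops to a single bond, C4-C7 drops to a single bond and C1-C6 drops to a single bond, while C3-C4 rises to a double bond. Reading the reactant along its chain, C2, C3, C4 and C7 make up the diene, and C4 carries the trifluoroacetyl group. C1 and C6 are the two carbons of the terminal alkene, and C1 is tied to C2 through a methylene, the ether oxygen and a second methylene. The product `O=C(C1=C[C@H]2COC[C@H]2CC1)C(F)(F)F` is drawn with a six-membered carbocycle fused to a five-membered ring that holds the ether oxygen.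

As drawn, from left to right, this step is an intramolecular Diels-Alder reaction.

At the saddle point the ring fusion is cis. The saddle point and the minima on both sides were optimised at B3LYP-D3(BJ)/def2-SVP, and each further level is a single point on those geometries. What does the barrier of this one saddle point come to at each of these levels? What does the reaction energy come to? And how far does each barrier stand from the number at the level of the optimisation?

The level is B3LYP-D3(BJ)/def2-SVP in the gas phase and the energies are given in electronic energy, unless something else is named; a barrier is counted from the reactant at its lowest located minimum. On the optimised structures themselves, the calculation arrives at a barrier of 13.8 kcal/mol in electronic energy above the reactant at its lowest located minimum at B3LYP-D3(BJ)/def2-SVP in the gas phase. With the atoms left in the same places, the next single point has a barrier of 20.9 kcal/mol in electronic energy above the reactant at its lowest located minimum at B3LYP/def2-SVP//B3LYP-D3(BJ)/def2-SVP in the gas phase. The single point after it stands at a barrier of 16.0 kcal/mol in electronic energy above the reactant at its lowest located minimum at B3LYP-D3(BJ)/def2-TZVP//B3LYP-D3(BJ)/def2-SVP in the gas phase. The next pair brings a barrier of 15.8 kcal/mol in electronic energy above the reactant at its lowest located minimum at M06-2X/6-31G(d)//B3LYP-D3(BJ)/def2-SVP in the gas phase and a barrier of 19.0 kcal/mol in electronic energy above the reactant at its lowest located minimum at M06-2X/def2-TZVP//B3LYP-D3(BJ)/def2-SVP in the gas phase. The series of barriers ends with a barrier of 17.7 kcal/mol in electronic energy above the reactant at its lowest located minimum at ωB97X-D/def2-SVP//B3LYP-D3(BJ)/def2-SVP in the gas phase.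

Now the two ends of the step, reactant and product. The optimised minima show a reaction energy in electronic energy between the separate, relaxed molecules of the two sides at B3LYP-D3(BJ)/def2-SVP in the gas phase that comes to -43.2 kcal/mol. Single points on those minima give a reaction energy in electronic energy between the separate, relaxed molecules of the two sides at B3LYP/def2-SVP//B3LYP-D3(BJ)/def2-SVP in the gas phase that comes to -38.1 kcal/mol and a reaction energy in electronic energy between the separate, relaxed molecules of the two sides at B3LYP-D3(BJ)/def2-TZVP//B3LYP-D3(BJ)/def2-SVP in the gas phase that comes to -37.8 kcal/mol. Next stand a reaction energy in electronic energy between the separate, relaxed molecules of the two sides at M06-2X/6-31G(d)//B3LYP-D3(BJ)/def2-SVP in the gas phase that comes to -48.8 kcal/mol and a reaction energy in electronic energy between the separate, relaxed molecules of the two sides at M06-2X/def2-TZVP//B3LYP-D3(BJ)/def2-SVP in the gas phase that comes to -43.0 kcal/mol. The series ends with a reaction energy in electronic energy between the separate, relaxed molecules of the two sides at ωB97X-D/def2-SVP//B3LYP-D3(BJ)/def2-SVP in the gas phase that comes to -51.6 kcal/mol.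

There remains the distance of each barrier from the one on the optimised structures, taken in the same order. For the opening single point, going from B3LYP-D3(BJ)/def2-SVP to B3LYP/def2-SVP//B3LYP-D3(BJ)/def2-SVP, in electronic energy in the gas phase, raises the barrier, counted from the reactant at its lowest located minimum, by 7.1 kcal/mol. For the next one, going from B3LYP-D3(BJ)/def2-SVP to B3LYP-D3(BJ)/def2-TZVP//B3LYP-D3(BJ)/def2-SVP, in electronic energy in the gas phase, raises the barrier, counted from the reactant at its lowest located minimum, by 2.3 kcal/mol. The pair that comes then has two entries of its own. Here going from B3LYP-D3(BJ)/def2-SVP to M06-2X/6-31G(d)//B3LYP-D3(BJ)/def2-SVP, in electronic energy in the gas phase, raises the barrier, counted from the reactant at its lowest located minimum, by 2.0 kcal/mol. Beside it, going from B3LYP-D3(BJ)/def2-SVP to M06-2X/def2-TZVP//B3LYP-D3(BJ)/def2-SVP, in electronic energy in the gas phase, raises the barrier, counted from the reactant at its lowest located minimum, by 5.2 kcal/mol. Finally, going from B3LYP-D3(BJ)/def2-SVP to ωB97X-D/def2-SVP//B3LYP-D3(BJ)/def2-SVP, in electronic energy in the gas phase, raises the barrier, counted from the reactant at its lowest located minimum, by 3.9 kcal/mol.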